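In `CO[B:4](OC)[CH2:7]/[CH:5]=[CH:1]/Cl.c1coc([CH:9]=[O:2])n1>>CO[B:4](OC)[O:2][C@@H:9](c1ncco1)[C@H:1](Cl)[CH:5]=[CH2:7]`, what happens to C1-C9, B4-O2 and C7-B4: which of them have to be made, and which have to be broken?

The step drawn here, read from left to right, is an allylboration of an aldehyde.

C1-C9 and B4-O2 are the two new bonds on the product side, and C7-B4 is the one bond that is gone. Start on the left with `CO[B:4](OC)[CH2:7]/[CH:5]=[CH:1]/Cl`, a boronic ester. Its boron atom, B4, carries two methoxy groups and the methylene carbon C7. C7 is joined to C5, C5 is double-bonded to C1, and C1 bears a chlorine, drawn trans to C7 across that double bond.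

The partner is `c1coc([CH:9]=[O:2])n1`, an aldehyde. Its ring is a five-membered oxazole, and the aldehyde group stands on the ring carbon between the ring oxygen and the ring nitrogen. In that group, C9 is the carbon and O2 the oxygen.

On the right stands a single molecule, `CO[B:4](OC)[O:2][C@@H:9](c1ncco1)[C@H:1](Cl)[CH:5]=[CH2:7]`, a borate ester. B4 passes from C7 to O2 and ends with three oxygens on it. O2-C9 drops to a single bond, and C9 bears O2, a hydrogen, the oxazole ring and C1. C1-C5 drops to a single bond, and C1 bears the chlorine, a hydrogen, C9 and C5. C5-C7 rises to a double bond, and C7 is the end of a terminal vinyl group. C1 and C9 are stereocentres of the product, each drawn with a defined configuration.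

Reaction energies are differences between the separate, relaxed molecules of the two sides; the energies are electronic, in the gas phase; only the level of the energy changes: the geometries are those of B3LYP-D3(BJ)/def2-SVP. At B3LYP-D3(BJ)/def2-SVP this step's reaction energy is -45.1 kcal/mol; at ωB97M-V/def2-TZVP it is -45.0 kcal/mol; that is a shift of +0.1 kcal/mol. For this class (98 counted steps), shifts run from +0.6 kcal/mol to +2.9 kcal/mol in eight cases of ten, with a median of +2.0 kcal/mol; among those counted, this step lies under that span. As to a further step of the class, add 2.0 kcal/mol to the value at B3LYP-D3(BJ)/def2-SVP, and the result estimates its reaction energy at ωB97M-V/def2-TZVP, usually to within 1.4 kcal/mol (how far the span above reaches from its median); the margin tells how well the one level can stand in for the other in this class, not how accurate either is. Worked on this step, -45.1 kcal/mol plus 2.0 kcal/mol makes -43.1 kcal/mol; the calculation at ωB97M-V/def2-TZVP has -45.0 kcal/mol, a gap of 1.9 kcal/mol, outside the margin.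

How often such an estimate holds was counted on some computed cases of the class; for further cases it may hold less often.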